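This case begins at the reactant end of the path, where every bond stands as drawn on the left of the reaction `c1cc([N+:2]([BH3-:3])=[CH2:5])co1>>c1cc([N:2]([BH2:3])[CH3:5])co1`. The step drawn here, read from left to right, is a hydride shift from boron to carbon in the Lewis adduct of a borane and an imine. The step starts from the Lewis adduct of the borane and the imine, and the B-N bond stays; the saddle point and the path are computed here for that adduct alone, in the gas phase.

Consider the left side. A five-membered ring with one oxygen and four carbons carries N2 on a ring carbon, and a single ring carbon separates that position from the oxygen. N2 has three neighbours: the ring carbon, B3 and C5. It is joined to C5 by a double bond and to B3 by a single one, and it bears a formal positive charge. B3 holds three hydrogens, H3 among them, and bears a formal negative charge. C5 is a methylene end with two hydrogens.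

On the right side the ring and its link to N2 are drawn unchanged, the formal charges are gone, B3 holds two hydrogens, and C5 holds three, the former H3 among them. The oxygen and the ring carbons carry no label, and none of their bonds is drawn differently on the two sides. B3-N2 is drawn as a single bond on both sides. In the same step H3-C5 forms, B3-H3 breaks, and C5-N2 drops to a single bond. The atoms to follow are therefore H3, B3 and C5.

Three matters stay open for a careful reading: where the transition state lies, how high it stands, and how it is to be classed. In what comes next, unless something else is named, an energy here is an electronic energy at B3LYP-D3(BJ)/def2-SVP in the gas phase and a barrier is counted from the minimum at the reactant end of the path. Throughout, by bond order is meant the Wiberg bond order in the IAO basis.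

Where on the path does the transition state lie? The transition state is reached at 17% of the stretch of the path in which the bonds change. For H3 and its two partners B3 and C5, the point at 17% of the stretch of the path in which the bonds change has an electronic energy at B3LYP-D3(BJ)/def2-SVP in the gas phase of 27.3 kcal/mol above the minimum at the reactant end of the path, with 2.00 Å for H3-C5 (bond order 0.09), 1.26 Å for B3-H3 (0.81).

How high is the barrier at that transition state? The calculation gives a barrier that comes to 27.3 kcal/mol in electronic energy above the minimum at the reactant end of the path at B3LYP-D3(BJ)/def2-SVP in the gas phase. Beside it stands a barrier that comes to 26.5 kcal/mol in electronic energy above the minimum at the reactant end of the path at ωB97M-V/def2-TZVP//B3LYP-D3(BJ)/def2-SVP in the gas phase.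

How is that transition state to be classed, as early or as late? At the transition state the two forming and breaking bonds stand, on average, at 13% of their change in bond order; under 40% counts as early and over 60% as late, so it is early; the per cent of the stretch measures something else, the place on the way. The path has a single stage.

Then, for H3-C5 and B3-H3, the point at 76% of the stretch of the path in which the bonds change has an electronic energy at B3LYP-D3(BJ)/def2-SVP in the gas phase of 4.1 kcal/mol above the minimum at the reactant end of the path, with 1.14 Å for H3-C5 (bond order 0.79), 1.72 Å for B3-H3 (0.13). The point at 76% of that stretch is not the path's end: its energy stands 38.0 kcal/mol above the minimum at the product end of the path. The step has a reaction energy of -33.9 kcal/mol in electronic energy between the minima at the two ends of the path at B3LYP-D3(BJ)/def2-SVP in the gas phase.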